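How can I work out which way round this alkyne adds to the nitrile oxide, and what does the calculation say about the two orientations?

Let us begin with the drawing and take each molecule in turn. The nitrile oxide is `Clc1ccccc1[C:5]#[N+:9][O-:6]`. Its carbon, C5, carries a chlorophenyl ring, with the chlorine on the ring carbon next to the one bonded to C5. C5 is triply bonded to N9, which bears a formal positive charge, and N9 carries O6, which bears a formal negative charge. The alkyne is `CO[C:3]#[C:8]C`. A methoxy group sits on C3, a methyl group sits on C8, and the triple bond joins these two carbons.

The reacting ends are therefore C5 and O6 on one molecule, and C3 and C8 on the other. Two bonds form on each path, and the two paths differ only in which end meets which. The methoxy-bearing carbon at oxygen path, drawn as `Clc1ccccc1[C:5]#[N+:9][O-:6].CO[C:3]#[C:8]C>>CO[c:3]1[o:6][n:9][c:5](-c2ccccc2Cl)[c:8]1C`, forms C5-C8 and O6-C3. Its product is `CO[c:3]1[o:6][n:9][c:5](-c2ccccc2Cl)[c:8]1C`, where C3 with its methoxy group is bonded to O6. The methoxy-bearing carbon at carbon path, drawn as `Clc1ccccc1[C:5]#[N+:9][O-:6].CO[C:3]#[C:8]C>>CO[c:3]1[c:5](-c2ccccc2Cl)[n:9][o:6][c:8]1C`, forms C5-C3 and O6-C8. Its product is `CO[c:3]1[c:5](-c2ccccc2Cl)[n:9][o:6][c:8]1C`, where C3 is bonded to C5 and the methyl-bearing C8 is bonded to O6. Each product holds a five-membered ring of three carbons, one nitrogen and one oxygen.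

Now, what would one expect from the structures alone? The forecaster reasoned that the lone pair on the methoxy oxygen would push electron density through the triple bond onto C8. It reasoned that C8 would then be the nucleophilic end of the alkyne and that C3 would be the comparatively electron-poor end. The forecaster thought that C5 would be the electrophilic end of the dipole and that O6 would be its nucleophilic end. The forecaster reasoned that the orbitals would be matched best with C8 bonding to C5 and C3 bonding to O6. The other pairing should give a poorer electronic match. The forecaster expected that the methoxy-bearing carbon at oxygen path would have the lower barrier. It guessed a definite size for the gap as well.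

Unless the sentence names something else, read every energy as electronic energy at ωB97M-V/def2-TZVP on geometries from B3LYP-D3(BJ)/def2-SVP in the gas phase and every barrier as measured from the separated molecules. On the order of the two paths, the blind forecast that the methoxy-bearing carbon at oxygen path would have the lower barrier holds: the barrier in electronic energy above the separated molecules at ωB97M-V/def2-TZVP//B3LYP-D3(BJ)/def2-SVP in the gas phase on the methoxy-bearing carbon at oxygen path, 14.8 kcal/mol, is lower than that on the methoxy-bearing carbon at carbon path, 16.2 kcal/mol. The blind forecast of 3.0 kcal/mol for the gap by which the methoxy-bearing carbon at oxygen path would lie below the other, both barriers taken in electronic energy above the separated molecules at ωB97M-V/def2-TZVP//B3LYP-D3(BJ)/def2-SVP in the gas phase, came out 1.6 kcal/mol too large, which counts as a hit.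

Next we follow the bonds, with one convention to keep in mind: charges are IAO charges and bond orders are Wiberg bond orders in the IAO basis, at B3LYP-D3(BJ)/def2-SVP. At each transition state the reacting atoms form a ring of five atoms. C5-C8 stands at 21% of its change in bond order at the transition state of the methoxy-bearing carbon at oxygen path, and O6-C3 stands at 13% of its change in bond order. Turning to the other orientation, C5-C3 stands at 22% of its change in bond order at the transition state of the methoxy-bearing carbon at carbon path, and O6-C8 stands at 17% of its change in bond order. The transition state is early in both paths.

Setting the two saddle points side by side, the barrier in electronic energy above the separated molecules at ωB97M-V/def2-TZVP//B3LYP-D3(BJ)/def2-SVP in the gas phase of the methoxy-bearing carbon at carbon path lies 1.4 kcal/mol above that of the methoxy-bearing carbon at oxygen path. The methoxy-bearing carbon at oxygen path is favoured over the methoxy-bearing carbon at carbon path, of the paths computed. A second pair of barriers comes with the geometries: the barrier in electronic energy above the separated molecules at B3LYP-D3(BJ)/def2-SVP in the gas phase on the methoxy-bearing carbon at oxygen path, 10.0 kcal/mol, is lower than that on the methoxy-bearing carbon at carbon path, 12.0 kcal/mol. For the two products, the calculation has it that the reaction energy in electronic energy between the separate, relaxed molecules of the two sides at ωB97M-V/def2-TZVP//B3LYP-D3(BJ)/def2-SVP in the gas phase on the methoxy-bearing carbon at carbon path, -87.5 kcal/mol, is higher than that on the methoxy-bearing carbon at oxygen path, -92.9 kcal/mol.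

Now the charges at the two saddle points, atom by atom. The charge on C5 at the transition state of the methoxy-bearing carbon at oxygen path, 0.03 e, and that at the transition state of the methoxy-bearing carbon at carbon path, 0.02 e, are about the same. The alkyne carbons carry a charge of 0.16 e on C3 at the transition state of the methoxy-bearing carbon at oxygen path and a charge of -0.15 e on C8. On the other path they carry a charge of 0.08 e on C3 at the transition state of the methoxy-bearing carbon at carbon path and a charge of -0.09 e on C8. O6 comes next: the charge on O6 at the transition state of the methoxy-bearing carbon at carbon path, -0.30 e, is more positive than that at the transition state of the methoxy-bearing carbon at oxygen path, -0.36 e.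

Does the charge on O6 at the transition state go along with the barrier in this pair?

In this pair the lower barrier in electronic energy above the separated molecules at ωB97M-V/def2-TZVP//B3LYP-D3(BJ)/def2-SVP in the gas phase goes with the more negative charge on O6 at the transition state.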